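Put yourself where the forecaster sat. It could see the structures, the bonds that change, the level and the medium, and it could see no number from the calculation. You get the same view: `[c:5]1(N2CCN(CC2)C)[cH:1][c:8]2CCN(S(c3ccccc3)(=O)=O)c2cc1.[CH3:7]>>N1(S(=O)(=O)c2ccccc2)C2[C:8](CC1)[C@@H:1]([C:5](=CC=2)N1CCN(CC1)C)[CH3:7]`. As drawn, the step is an addition of a small carbon radical to a ring carbon of a six-membered aromatic ring. Look at the labels. C1 is a ring carbon bearing hydrogen. Its ring neighbours are C5, which carries a nitrogen of the piperazine ring, and C8, which is shared with the five-membered ring. The methyl radical brings C7, and C1-C7 is the bond that forms.

What would you write down for the barrier? The forecaster reasoned that a new carbon-carbon sigma bond should outweigh the cost to the ring. It expected the unpaired electron to spread over C5, C8 and the ring carbon para to C1. It reasoned that the amino nitrogen on C5 and the alkyl substitution at C8 should each ease the barrier slightly. The forecaster thought that the groups flanking C1 would hinder the approach a little. No polar help was expected from the ring for a weakly nucleophilic radical. These effects were expected to nearly cancel, and the forecaster reasoned that joining two molecules into one would add an entropy cost to the electronic barrier. And the forming bond? An early transition state was expected for an exothermic radical addition, with C1-C7 still long.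

Now to the numbers. One convention covers everything below: barriers count from the separated molecules, as gas-phase free energy (1 atm, 298 K, low modes after Grimme). Behind both geometries and energies stands OrbMol v2, a neural network potential.

So how high is the climb? The calculation arrives at a barrier of 17.7 kcal/mol. The blind guess of 18.0 kcal/mol for the barrier came out 0.3 kcal/mol too high. For the step overall, you can write down a -7.1 kcal/mol reaction energy, between the isolated, relaxed molecules of both sides. The barrier is that of a single starting conformer.

What about the geometry? Take the two ring bonds at C1, where the calculation finds a C8-C1 separation of 1.38 Å at the path's start and a C5-C1 distance of 1.40 Å at the reactant end of the path. For the same two bonds and the new one, compare a C8-C1 distance of 1.49 Å at the end of the path, a C5-C1 distance of 1.51 Å at the product end and a C1-C7 distance of 1.54 Å at the path's end. And between those two pictures? The ring bonds there show C8-C1 measuring 1.40 Å at the saddle and a C5-C1 distance of 1.43 Å at the transition state. Now the bond that forms: here the geometry has C1-C7 at 2.19 Å in the transition state. The guess of 2.25 Å for C1-C7 turned out 0.06 Å too long. The potential was fitted to ωB97M-V in def2-TZVPD. A fit to DFT on similar steps raised the energy of the separated reactants by four tenths of a kcal/mol.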